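The pentafluorophenyl member: `C[SiH:3](C)[C:4](c1c(F)c(F)c(F)c(F)c1F)=[O:8]>>C[SiH:3](C)[O:8][C:4]c1c(F)c(F)c(F)c(F)c1F`
The 4-pyridyl member: `C[SiH:3](C)[C:4](c1ccncc1)=[O:8]>>C[SiH:3](C)[O:8][C:4]c1ccncc1`

Taken from left to right as drawn, each of the two reactions is a 1,2-shift of silicon from carbon to oxygen in an acylsilane.

Both reactions involve the three atoms Si3, C4 and O8, and each has one molecule on the left-hand side and one on the right-hand side. On the left-hand side, Si3 carries two methyl groups and a hydrogen and is bonded to C4, and C4 is double-bonded to O8. On the right-hand side, O8 stands between Si3 and C4, bonded to each of them. The new bond is Si3-O8, and Si3-C4 is lost. C4-O8 drops to a single bond. As drawn, C4 on the right-hand side has two bonds, one to O8 and one to a ring carbon, and it carries no hydrogen. The one group that is changed is the ring on C4. The pentafluorophenyl member has a six-membered carbon ring with a fluorine on each of the five ring carbons not bonded to C4. The 4-pyridyl member has a six-membered ring with one nitrogen, placed opposite the ring carbon bonded to C4. On the left-hand side, this group sits on C4, an atom whose bonds change, and Si3 and O8 are the neighbours of C4. On the right-hand side, it again sits on C4, with O8 next along the chain and Si3 beyond O8.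

A reaction energy is, for both members, the difference between the reactant and the product, each at its lowest located minimum, left-hand side subtracted from right-hand side; gas phase and electronic energy are common to the four reaction energies; lower means further towards the negative; at 1.0 kcal/mol or less apart, two reaction energies are too close to call; structures are not part of the comparison: reactants and products are those optimised at B3LYP-D3(BJ)/def2-SVP for both levels. Taken at B3LYP/def2-SVP, the reaction energy is 27.8 kcal/mol in the pentafluorophenyl member's case and 28.9 kcal/mol in the 4-pyridyl member's; the two differ by 1.1 kcal/mol, with the pentafluorophenyl member the lower. For the reaction energy at B3LYP-D3(BJ)/def2-SVP the calculation returns 30.0 kcal/mol for the pentafluorophenyl member and 31.2 kcal/mol for the 4-pyridyl member: a difference of 1.2 kcal/mol, and the pentafluorophenyl member lies lower. The difference, the 4-pyridyl member's reaction energy less the pentafluorophenyl member's, is what a formal exchange would cost or give: the 4-pyridyl member's reaction forwards together with the pentafluorophenyl member's backwards. From B3LYP/def2-SVP to B3LYP-D3(BJ)/def2-SVP, +2.2 kcal/mol is the shift of the pentafluorophenyl member's reaction energy and +2.3 kcal/mol that of the 4-pyridyl member's; that takes the difference from +1.1 kcal/mol to +1.2 kcal/mol: a change of 0.1 kcal/mol. For 98 counted pairs from 80 reactions of the class, one reaction energy shifts by 2.1 kcal/mol and a pair's difference by 0.3 kcal/mol (median sizes); in eight pairs out of ten the difference changes by 0.5 kcal/mol at most; ranking is possible at B3LYP/def2-SVP for 48 pairs: at B3LYP-D3(BJ)/def2-SVP the ranking comes out the same in 45, opposite in none, too close to call in 3; this pair was itself counted for the class. In the case of one more pair from this class, estimate the difference at B3LYP-D3(BJ)/def2-SVP by the one at B3LYP/def2-SVP; eight times out of ten the two lie within 0.5 kcal/mol; in 45 of the 48 ranked pairs the lower member stays the same; one reaction energy alone shifts by 2.1 kcal/mol in the median, at least double the 0.3 kcal/mol of a difference; the accuracy of either level is not what these counts test. The rule, applied to this pair, misses by 0.1 kcal/mol, within the 0.5 kcal/mol allowed; the ranking is the same both times: the pentafluorophenyl member lies lower at B3LYP/def2-SVP and at B3LYP-D3(BJ)/def2-SVP.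

How often such an estimate holds was counted on some computed cases of the class; for further cases it may hold less often.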